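We begin with the ring in which the bonds change, the five reacting atoms at the saddle point, and we write the step down as drawn: `c1ccc([N-:8][N+:9]#[CH:3])cc1.C[C:1]#[CH:4]>>C[c:1]1[cH:3][n:9][n:8](-c2ccccc2)[cH:4]1`. As drawn, from left to right, this step is a 1,3-dipolar cycloaddition of a nitrile imine to an alkyne.

Let us walk round those atoms on the board. In the nitrile imine, N8 carries the phenyl ring and a formal negative charge, while N9 carries a formal positive charge and is joined to C3 by a triple bond. C3 bears one hydrogen. In the alkyne, C1 carries the methyl group and is joined to C4 by a triple bond, and C4 bears one hydrogen. Two bonds form, C3-C1 and N8-C4. The product has a ring of five atoms, running C1, C3, N9, N8, C4, with the phenyl ring on N8 and the methyl group on C1.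

Now we look at what we have to work with. The saddle point and the minima on both sides are optimised at B3LYP-D3(BJ)/def2-SVP, and every other level we bring in is a single point on those structures. How high is the barrier at the level that found the saddle point? What does each other level do to that barrier? And how much energy lies between the two sides at each level?

What follows is electronic energy at B3LYP-D3(BJ)/def2-SVP in the gas phase, with each barrier counted from the separated molecules, wherever nothing else is named. We take the shifts ahead of the barriers themselves, with one change at a time. We look at the dispersion term on its own, and at B3LYP-D3(BJ)/def2-SVP, in electronic energy, the D3(BJ) dispersion term lowers the barrier, counted from the separated molecules, by 5.3 kcal/mol. Holding the functional and turning to the other basis set, we find that in electronic energy in the gas phase, the change from B3LYP-D3(BJ)/def2-SVP to B3LYP-D3(BJ)/def2-TZVP//B3LYP-D3(BJ)/def2-SVP raises the barrier, counted from the separated molecules, by 1.8 kcal/mol. Then we change the functional and keep the basis set: in electronic energy in the gas phase, the change from B3LYP-D3(BJ)/def2-SVP to PBE0-D3(BJ)/def2-SVP//B3LYP-D3(BJ)/def2-SVP moves the barrier, counted from the separated molecules, by 0.3 kcal/mol: the two values count as about the same. The remaining level differs in functional and in basis set alike: in electronic energy in the gas phase, the change from B3LYP-D3(BJ)/def2-SVP to ωB97X-D/6-311+G(d,p)//B3LYP-D3(BJ)/def2-SVP raises the barrier, counted from the separated molecules, by 3.5 kcal/mol.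

Now the barriers themselves, in the same order of levels: keeping the structures of the saddle point and of the minima on both sides as B3LYP-D3(BJ)/def2-SVP gave them, the barrier in electronic energy above the separated molecules in the gas phase is 7.3 kcal/mol at B3LYP-D3(BJ)/def2-SVP, 12.6 kcal/mol at B3LYP/def2-SVP, 9.1 kcal/mol at B3LYP-D3(BJ)/def2-TZVP, 7.0 kcal/mol at PBE0-D3(BJ)/def2-SVP and 10.8 kcal/mol at ωB97X-D/6-311+G(d,p).

That leaves the two ends of the path, the nitrile imine and the alkyne on one side and the product on the other. The calculation gives a reaction energy that comes to -105.8 kcal/mol between the separate, relaxed molecules of the two sides, in electronic energy at B3LYP-D3(BJ)/def2-SVP in the gas phase. Beside that we write a reaction energy that comes to -100.2 kcal/mol between the separate, relaxed molecules of the two sides, in electronic energy at B3LYP/def2-SVP//B3LYP-D3(BJ)/def2-SVP in the gas phase. Then comes a reaction energy that comes to -98.2 kcal/mol between the separate, relaxed molecules of the two sides, in electronic energy at B3LYP-D3(BJ)/def2-TZVP//B3LYP-D3(BJ)/def2-SVP in the gas phase. Next on the board stands a reaction energy that comes to -116.7 kcal/mol between the separate, relaxed molecules of the two sides, in electronic energy at PBE0-D3(BJ)/def2-SVP//B3LYP-D3(BJ)/def2-SVP in the gas phase. The remaining entry for this step is a reaction energy that comes to -108.3 kcal/mol between the separate, relaxed molecules of the two sides, in electronic energy at ωB97X-D/6-311+G(d,p)//B3LYP-D3(BJ)/def2-SVP in the gas phase.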